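When people quote the barrier of this step, which number do they mean, and how high is it?

Look at the drawing: `FC(F)c1cc[c:2]([O:6]/[CH:1]=[N:7]/c2ccccc2)cc1>>FC(F)c1cc[c:2]([N:7](c2ccccc2)[CH:1]=[O:6])cc1`. On the left, O6 carries the ring carbon C2, and a difluoromethyl group sits para to C2 on that ring. N7 carries a phenyl group, C1 joins O6 to N7, and C1 bears one hydrogen. Compare the two sides: the C2-N7 bond forms and the C2-O6 bond breaks, so the ring bearing the difluoromethyl group moves from O6 to N7. O6-C1 rises to a double bond and C1-N7 drops to a single bond.

The step drawn here, read from left to right, is a Chapman rearrangement.

From the structures alone, the forecaster reasoned that N7 had to reach C2 from an angle far from ideal, inside a tight cyclic arrangement through C2, O6, C1 and N7. It expected this geometry to be the dominant cost. The forecaster thought the para difluoromethyl group should moderate that cost by easing the negative charge building on the ring. For the overall change, the forecaster argued that trading an aryl-oxygen bond and a carbon-nitrogen double bond for an aryl-nitrogen bond and a carbon-oxygen double bond should be clearly favourable.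

Now we need a convention for the numbers. Unless something else is named, an energy here is an electronic energy at ωB97M-V/def2-TZVP on geometries from B3LYP-D3(BJ)/def2-SVP in the gas phase, and a barrier is counted from the reactant at its lowest located minimum.

Start with the bare electronic energy. The calculation gives a 42.8 kcal/mol barrier in electronic energy above the reactant at its lowest located minimum at ωB97M-V/def2-TZVP//B3LYP-D3(BJ)/def2-SVP in the gas phase. The blind forecast of 38.0 kcal/mol for the barrier in electronic energy above the reactant at its lowest located minimum at ωB97M-V/def2-TZVP//B3LYP-D3(BJ)/def2-SVP in the gas phase came out 4.8 kcal/mol too low.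

Several numbers belong to this one saddle point, so let us take the kinds of energy one at a time. The next rung holds a 40.9 kcal/mol barrier in electronic energy with zero-point energy above the reactant at its lowest located minimum at ωB97M-V/def2-TZVP//B3LYP-D3(BJ)/def2-SVP in the gas phase. One rung on stands a 40.9 kcal/mol barrier in enthalpy above the reactant at its lowest located minimum at ωB97M-V/def2-TZVP//B3LYP-D3(BJ)/def2-SVP in the gas phase.

The free energy of activation is the free-energy difference between the transition state and the reactant, the quantity that enters the rate constant. Going from electronic energy to free energy (harmonic, 1 atm) at B3LYP-D3(BJ)/def2-SVP in the gas phase lowers the barrier, counted from the reactant at its lowest located minimum, by 2.2 kcal/mol. The saddle point then stands at a 40.6 kcal/mol barrier in free energy (harmonic, 1 atm) above the reactant at its lowest located minimum at ωB97M-V/def2-TZVP//B3LYP-D3(BJ)/def2-SVP in the gas phase. Revising the low modes brings a 40.8 kcal/mol barrier in free energy (low modes after Grimme, 1 atm) above the reactant at its lowest located minimum at ωB97M-V/def2-TZVP//B3LYP-D3(BJ)/def2-SVP in the gas phase. The standard state is the last choice of this kind, and the harmonic treatment there shows a 40.6 kcal/mol barrier in free energy (harmonic, 1 M) above the reactant at its lowest located minimum at ωB97M-V/def2-TZVP//B3LYP-D3(BJ)/def2-SVP in the gas phase. Its partner with revised low modes is a 40.8 kcal/mol barrier in free energy (low modes after Grimme, 1 M) above the reactant at its lowest located minimum at ωB97M-V/def2-TZVP//B3LYP-D3(BJ)/def2-SVP in the gas phase.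

From where is all this counted? Another starting point is the end of the path itself, where the calculation has a 42.8 kcal/mol barrier in electronic energy above the minimum at the reactant end of the path at ωB97M-V/def2-TZVP//B3LYP-D3(BJ)/def2-SVP in the gas phase.

Where does the step lead? The path closes with a reaction energy in electronic energy between the minima at the two ends of the path at ωB97M-V/def2-TZVP//B3LYP-D3(BJ)/def2-SVP in the gas phase that comes to -17.8 kcal/mol. The geometry method returns a reaction energy in electronic energy between the minima at the two ends of the path at B3LYP-D3(BJ)/def2-SVP in the gas phase that comes to -17.9 kcal/mol. The molecules yield a reaction energy in electronic energy between the separate, relaxed molecules of the two sides at ωB97M-V/def2-TZVP//B3LYP-D3(BJ)/def2-SVP in the gas phase that comes to -17.9 kcal/mol. The blind forecast of -18.0 kcal/mol for the reaction energy in electronic energy between the separate, relaxed molecules of the two sides at ωB97M-V/def2-TZVP//B3LYP-D3(BJ)/def2-SVP in the gas phase came out 0.1 kcal/mol too low, which counts as a hit.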